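In the nitrile sulfide `[S-:2][N+:9]#[C:4]C1OCCO1`, the carbon C4 carries a dioxolane ring, attached through the ring carbon that stands between the two oxygens, and N9 links C4 to the terminal sulfur S2; in the imine `C[C:1](C)=[N:7]CC#N`, C1 carries two methyl groups and N7 carries a cyanomethyl group. The reaction as drawn is `C1COC([C:4]#[N+:9][S-:2])O1.C[C:1](C)=[N:7]CC#N>>C[C:1]1(C)[C:4](C2OCCO2)=[N:9][S:2][N:7]1CC#N`. The step drawn here, read from left to right, is a 1,3-dipolar cycloaddition of a nitrile sulfide to an imine. This way round is one of two ways in which these two partners could add; calculation alone does not settle which way such partners take in an experiment. The dioxolane is a saturated ring of five atoms, two of them oxygen. In the nitrile sulfide, N9 bears a formal positive charge and S2 a formal negative charge; the imine bears no formal charge. The right side is one neutral molecule, `C[C:1]1(C)[C:4](C2OCCO2)=[N:9][S:2][N:7]1CC#N`, with no formal charges, and its new ring has five atoms: two carbons, two nitrogens and one sulfur. Two bonds form. C4-C1 joins the nitrile sulfide carbon to the imine carbon, and S2-N7 joins the sulfur to the imine nitrogen. C1-N7, a double bond in the imine, drops to a single bond. C4-N9 is drawn triple in the nitrile sulfide and double in the product. The drawing has no bond that is gone entirely. On the product side, C1 is bonded to two methyl carbons, N7 and C4. N7 has three neighbours: C1, S2 and the methylene carbon of the cyanomethyl group. C4 has N9, C1 and the dioxolane carbon as neighbours, and S2 stands between N7 and N9. The energies are electronic, in the gas phase; each reaction energy is taken between the separate, relaxed molecules of the two sides; one set of geometries, optimised at B3LYP-D3(BJ)/def2-SVP, serves both levels. At M06-2X/def2-TZVP this step's reaction energy is -34.2 kcal/mol; at ωB97M-V/def2-TZVP it is -39.5 kcal/mol: the reaction energy shifts by -5.3 kcal/mol. Over 71 counted steps of this class, the shift has its median at -4.5 kcal/mol; -5.2 kcal/mol to -3.7 kcal/mol holds eight of ten; this step, not one of those counted, lies under that span. With a further step of this class in hand, its reaction energy at M06-2X/def2-TZVP less 4.5 kcal/mol stands for the one at ωB97M-V/def2-TZVP, allowing 0.8 kcal/mol, that span's farthest reach from its median; what the margin covers is the shift's spread among the counted steps, not the error of either level. This step by the rule: -34.2 kcal/mol less 4.5 kcal/mol comes to -38.7 kcal/mol, where ωB97M-V/def2-TZVP gives -39.5 kcal/mol, a gap of 0.8 kcal/mol, inside the margin; the rule aside, 5.3 kcal/mol separates the value at M06-2X/def2-TZVP from the value at ωB97M-V/def2-TZVP; a step beyond the span's end nearer the median can still lie inside the margin, which is the span's longer side.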